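How high is the barrier for this step? I turn to the drawing and read the metal first.

`[CoH:1]<-1(<-[C-:5]#[O+])(<-[CH:6](CNc2nc(Nc3ccc(cc3)F)c3cn[nH]c3n2)=[CH2:2]1)(<-[P:3](c1ccccc1)(c1ccccc1)c1ccccc1)<-[C-]#[O+]>>[Co:1](<-[C-]#[O+])(<-[C-:5]#[O+])([CH2:2][CH2:6]CNc1nc(Nc2ccc(F)cc2)c2c(n1)[nH]nc2)<-[P:3](c1ccccc1)(c1ccccc1)c1ccccc1`

Arrows in the drawing mark atoms through which ligands lend electrons to the metal, and neighbouring carbons with arrows are held side-on as one unit. In the starting complex Co1 carries triphenylphosphine and two carbon monoxide ligands. H1 sits on Co1 as well, and the alkene C6-C2 is the unit held side-on. C2 is the terminal carbon. C6 carries an aminomethyl arm that ends in a pyrazolopyrimidine with a fluoroanilino group. The alkene starts lined up with the bond from Co1 to H1. At the start P3 stands opposite H1 on Co1, and at the end it still stands opposite H1. OrbMol v2 (a neural network potential) provided both energies and geometries; OrbMol v2 imitates ωB97M-V/def2-TZVPD, and a small network trained at this level on like steps corrected both geometries and energies. Now I name the event. The change drawn is an insertion of an alkene into a cobalt-hydrogen bond that gives the linear alkyl. C6-H1 forms while Co1-H1 and Co1-C6 turn into an agostic contact. It is not drawn, but at the end H1 and C6 are still held by Co1, an agostic contact.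

The forecaster was given the structures, the type of step, the method and a remark on the start, and no number. The forecaster reasoned that the alkene, already in line with the metal-hydrogen bond, needed little reorganisation beyond a tilt and a bend of H1 toward C6. It judged the phosphine a stronger donor than carbon monoxide, which made H1 more hydridic and readier to migrate, at the small cost of extra back-donation to the alkene. It also reasoned that the remaining carbonyls kept the metal electrophilic enough for an empty site to develop. It noted that a saturated hydride became an unsaturated alkyl and expected no strong drive, yet it recalled that first-row carbonyl hydrides insert easily. It reasoned that H1 had to reach C6, the more crowded end with the aminomethyl arm, and it judged the bulky triphenylphosphine not directly in the way, which left it expecting a modest barrier. It pictured the saddle point as a bridged, agostic-like arrangement, fairly early, with the metal-hydrogen bond stretched only slightly and the forming carbon-hydrogen distance still long.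

Now I turn to what the calculation found. The zero is the first minimum, with gas-phase electronic energy. This step has a 2.6 kcal/mol barrier. The path was followed from one initial conformer. For the barrier the forecast stood at 8.0 kcal/mol, 5.4 kcal/mol too high. And the overall balance? The end minus the start comes to 0.2 kcal/mol, and the two count as level. How firm are these energies? In one direction, forward or back, the barrier is near the error of the method. Zero-point energy is left out of the electronic energies, and a hydrogen moves in this step. All three points were calculated with paired spins, as a singlet.

How far has H1 travelled toward C6? At the transition state C6-H1 is 1.61 Å, at the end 1.25 Å. The guess for C6-H1 in the transition state, 1.68 Å, lay 0.07 Å too long. Does H1 let go of Co1? Co1-H1 comes to 1.49 Å in the transition state, against 1.47 Å at the start and 1.60 Å at the end. The guess of 1.53 Å for Co1-H1 in the transition structure proved 0.04 Å too long. What about the carbons of the alkene? Co1-C6 is 2.21 Å at the start, 2.13 Å at the saddle point and 2.13 Å at the end. At the transition state C6-C2 stands at 1.40 Å; it is 1.36 Å at the start and 1.46 Å at the end. Co1-C2 passes from 2.08 Å in the transition structure to 1.98 Å at the end. The angle C2-Co1-H1 is 88° at the saddle. And the other ligands? Co1-P3 is 2.19 Å at the start, 2.17 Å at the transition state and 2.13 Å at the end. Co1-C5 is 1.76 Å at the start, 1.78 Å at the saddle point and 1.81 Å at the end.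

What lies outside this path? Forms with the ligands rearranged were not computed. No other reactive group of the molecule was tested. The remaining steps of the cycle were not calculated. Which carbon ends on cobalt was set by the drawing and not found by the calculation.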